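`Fc1cccc([C:4]2=[CH:1][CH2:11][CH:6]=[CH:3][CH2:8]2)c1>>Fc1cccc(-[c:4]2[cH:1][cH:11][cH:6][cH:3][cH:8]2)c1.[H][H]`

`F[C:4]1=[CH:1][CH2:11][CH:6]=[CH:3][CH2:8]1>>F[c:4]1[cH:1][cH:11][cH:6][cH:3][cH:8]1.[H][H]`

Each of the two reactions drawn here, read from left to right, is a loss of dihydrogen from a cyclohexa-1,4-diene to an arene.

The 3-fluorophenyl member and the fluoro member share one six-membered carbon ring, labelled alike in both: C4, C1, C11, C6, C3 and C8 in sequence around it. Double bonds stand at C1-C4 and C3-C6, and the two methylene carbons, C11 and C8, have two ring atoms between them on each side. In both reactions one new bond forms, H11-H8, which joins one hydrogen from each methylene carbon, while H11-C11 and C8-H8 break. All six ring atoms stay in the ring, which is drawn as an arene in the product, with C11 and C8 each keeping one hydrogen. Dihydrogen is the second product of both reactions. The one group that is changed sits on C4. In the fluoro member C4 bears a fluorine atom; in the 3-fluorophenyl member it bears a benzene ring joined through carbon, with fluorine at the meta position of that ring. C4 is bonded directly to C8, which places the group next to a reacting atom. C1 stands between C4 and C11. The fluoro member yields fluorobenzene; the 3-fluorophenyl member yields two benzene rings joined by a single bond at C4.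

Which barrier is the lower is said only for gaps over 1.0 kcal/mol; either member's barrier starts from the reactant at its lowest located minimum; one set of geometries, from B3LYP-D3(BJ)/def2-SVP, serves both levels; the numbers compared are electronic energies in the gas phase.

At B3LYP-D3(BJ)/def2-SVP, the 3-fluorophenyl member has a barrier of 46.3 kcal/mol and the fluoro member one of 50.2 kcal/mol, a gap of 3.9 kcal/mol with the 3-fluorophenyl member as the lower.

The barriers at ωB97M-V/def2-TZVP are 49.5 kcal/mol for the 3-fluorophenyl member and 53.7 kcal/mol for the fluoro member; between the two lies a gap of 4.2 kcal/mol, the 3-fluorophenyl member being the lower.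

The 3-fluorophenyl member's barrier moves by +3.2 kcal/mol from B3LYP-D3(BJ)/def2-SVP to ωB97M-V/def2-TZVP, the fluoro member's by +3.5 kcal/mol; the gap between the two, counted as the fluoro member's barrier less the 3-fluorophenyl member's, changes from +3.9 kcal/mol to +4.2 kcal/mol, by 0.3 kcal/mol.

Over 107 counted pairs, made of 71 reactions of this class, a barrier's move has a median size of 3.6 kcal/mol, a gap's move one of 0.2 kcal/mol, and eight of ten gaps move by no more than 0.4 kcal/mol; among the 45 pairs with a called gap at B3LYP-D3(BJ)/def2-SVP the order is the same at ωB97M-V/def2-TZVP for 40, the other way round for none and too close to call for 5; the count takes in this pair too.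

If a further pair of this class is in question, the estimate of the gap at ωB97M-V/def2-TZVP is the gap at B3LYP-D3(BJ)/def2-SVP, to within 0.4 kcal/mol in eight cases of ten; a single barrier is another matter: its median move, 3.6 kcal/mol, is at least twice the gap's, 0.2 kcal/mol; none of these numbers says how accurate either level is.

The gap of this pair moves by 0.3 kcal/mol, which lies within the 0.4 kcal/mol that covers eight cases of ten; the 3-fluorophenyl member has the lower barrier at B3LYP-D3(BJ)/def2-SVP and at ωB97M-V/def2-TZVP alike: the order holds.

How often such an estimate holds was counted on some computed cases of the class; for further cases it may hold less often.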